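Both reactants, `CN(C)c1ccc([C@@H:8]2[CH:1]=[CH:9][CH2:7]2)cc1` and `Fc1c(F)c(F)c([C@@H:8]2[CH:1]=[CH:9][CH2:7]2)c(F)c1F`, contain a four-membered ring with one double bond. In the ring, C1 and C9 carry that double bond, C7 is a methylene carbon, and C8 bears the aryl group. In the opening C8-C7 breaks, C1-C9 drops to a single bond, and C8-C1 and C9-C7 each rise to a double bond. The product is an open-chain diene with the aryl group on its end carbon C8 and a methylene end at C7. The one change between the two reactions is that aryl group: 4-(dimethylamino)phenyl in one member, pentafluorophenyl in the other. It stands directly on C8, an atom that loses a bond in the step, while C7, C1 and C9 carry nothing beyond hydrogen.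

The forecaster reasoned that the 4-(dimethylamino)phenyl ring would feed electron density into the loosening bond at C8. It also expected that ring to stabilise the forming pi bond between C8 and C1 through conjugation. The pentafluorophenyl ring was expected to withdraw density from C8, and its ortho fluorines should twist it out of conjugation with the forming diene. The forecaster concluded that the 4-(dimethylamino)phenyl member would open with the lower barrier. The forecaster reasoned that the group would act through a ring and not at C8 itself, and it guessed the size of the gap from that.

The level is ωB97M-V/def2-TZVP//B3LYP-D3(BJ)/def2-SVP in the gas phase and the energies are given in electronic energy, unless something else is named; a barrier is counted from the reactant at its lowest located minimum. The blind forecast that the 4-(dimethylamino)phenyl member would have the lower barrier holds: the barrier in electronic energy above the reactant at its lowest located minimum at ωB97M-V/def2-TZVP//B3LYP-D3(BJ)/def2-SVP in the gas phase for the 4-(dimethylamino)phenyl member, 29.8 kcal/mol, is lower than that for the pentafluorophenyl member, 32.1 kcal/mol. On the size of the difference, the blind forecast of 2.0 kcal/mol for the gap by which the 4-(dimethylamino)phenyl member would lie below the other, both barriers taken in electronic energy above the reactant at its lowest located minimum at ωB97M-V/def2-TZVP//B3LYP-D3(BJ)/def2-SVP in the gas phase, came out 0.3 kcal/mol too small, which counts as a hit. From one member to the other, the barrier in electronic energy above the reactant at its lowest located minimum at ωB97M-V/def2-TZVP//B3LYP-D3(BJ)/def2-SVP in the gas phase of the 4-(dimethylamino)phenyl member lies 2.3 kcal/mol below that of the pentafluorophenyl member.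

Next come the two transition states, bond by bond. Bond orders are Wiberg bond orders in the IAO basis, at B3LYP-D3(BJ)/def2-SVP. The bond to ask about is C8-C7, the one that breaks at the carbon bearing the aryl group. The share of its change in bond order that C8-C7 has made at the transition state of the pentafluorophenyl member, 44%, and that at the transition state of the 4-(dimethylamino)phenyl member, 45%, are about the same. For the position of each saddle point on the path, the transition state is central in both members. At the end of the step stand the open-chain dienes: the reaction energy in electronic energy between the separate, relaxed molecules of the two sides at ωB97M-V/def2-TZVP//B3LYP-D3(BJ)/def2-SVP in the gas phase for the pentafluorophenyl member, -11.7 kcal/mol, is higher than that for the 4-(dimethylamino)phenyl member, -12.8 kcal/mol. Finally, the barriers of the two members stand side by side once more: the barrier in electronic energy above the reactant at its lowest located minimum at B3LYP-D3(BJ)/def2-SVP in the gas phase for the 4-(dimethylamino)phenyl member, 25.7 kcal/mol, is lower than that for the pentafluorophenyl member, 28.2 kcal/mol.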